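Let us start with what the forecaster could see, and what it could not. On the board stood the open chain `C/[N:3]=[C:6](/N)N[C:4](=O)[NH2:9]`, the product `C[N:3]([C:6]1(N)N[C:4]1=O)[NH2:9]`, the list of bonds that change, and the level and medium of the calculation. It saw no energy, no length and no bond order.

We can read the drawn structures ourselves. C4 is the carbonyl carbon and carries the amino nitrogen N9. N3 is the nitrogen that bears the methyl group, and it is drawn with a double bond to C6. In the product C4-C6 forms, and a ring closes through the nitrogen that already links these two carbons. C4-N9 breaks, N9-N3 forms, and C6-N3 drops to a single bond. The reacting atoms N3, C6, C4 and N9 make up a ring of four at the transition state.

Now the reasoning of the forecaster. The forecaster reasoned that the open chain would give up its delocalization on the way to the product. It expected the small ring and the new nitrogen-nitrogen bond to be costly as well. The forecaster pictured the migrating amino group as awkward to move, since it would have to hold on to both of its partners during the passage. It expected no helper that could ease the shift. The forecaster concluded that the barrier should be that of a multi-bond rearrangement through a tight cyclic arrangement. The forecaster thought that the product would lie high above the reactant, so the transition state should look like the product. It therefore guessed that the transition state would be late. It expected the new carbon-carbon contact and the departing carbon-nitrogen bond to be stretched to about the same degree.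

We turn to the geometry that the calculation gives. At the saddle point we find C4-C6 at 1.57 Å and N9-N3 at 1.82 Å and C4-N9 at 1.56 Å at the transition state. For reference, the calculation puts C4-N9 at 1.37 Å at the reactant end of the path, and then C4-C6 at 1.48 Å at the product end of the path. A word on terms: by bond order is meant the Wiberg bond order in the IAO basis, by charge the IAO charge, at B3LYP-D3(BJ)/def2-SVP. The calculation gives a C4-C6 bond order of 0.66 at the transition state and a C4-N9 bond order of 0.77. Between these two bonds, at the transition state, C4-C6 is further along than C4-N9. Over all three bonds, the three forming and breaking bonds have made 56% of their change in bond order on average at the transition state. About the motion across the saddle point, with a single imaginary frequency of 781i cm-1, we learn that of the stretching of the three forming and breaking bonds in the imaginary mode, N9-N3 makes up 72%. As for the course of the path, the path has a single stage.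

Now we need energies, and here is the convention: what follows is electronic energy at ωB97M-V/def2-TZVP on geometries from B3LYP-D3(BJ)/def2-SVP in the gas phase wherever nothing else is named, with each barrier counted from the minimum at the reactant end of the path. The calculation gives a barrier of 126.8 kcal/mol in electronic energy above the minimum at the reactant end of the path at ωB97M-V/def2-TZVP//B3LYP-D3(BJ)/def2-SVP in the gas phase. For the two ends it gives a reaction energy of 75.7 kcal/mol in electronic energy between the minima at the two ends of the path at ωB97M-V/def2-TZVP//B3LYP-D3(BJ)/def2-SVP in the gas phase.

That leaves the guesses, one by one. On the height of the climb: the blind forecast of 78.0 kcal/mol for the barrier in electronic energy above the minimum at the reactant end of the path at ωB97M-V/def2-TZVP//B3LYP-D3(BJ)/def2-SVP in the gas phase came out 48.8 kcal/mol too low. On the new carbon-carbon bond: the blind forecast of 2.05 Å for C4-C6 at the transition state came out 0.48 Å too long. On the departing amino group: the forecast of 1.95 Å for C4-N9 came out 0.39 Å too long. On where the saddle point stands along the path: the blind forecast that the transition state would be late does not hold: this is a central transition state.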